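Drawn with labels, the methylthio member is `CS[C@]1(C)C[C@H:5]2[N:8]=[N:3][C@@H:6]1[CH:4]=[N:9]2` and the methyl member is `CC1(C)C[C@H:5]2[N:8]=[N:3][C@@H:6]1[CH:4]=[N:9]2`. In both, C5 and C6 are bridgeheads, joined through N8 and N3, through N9 and C4, and through a methylene and a quaternary carbon. That quaternary carbon is bonded to C6, and the methylene links it to C5. It carries a methyl group and a methylthio group in one member and two methyl groups in the other. The change sits next to C6, on a carbon that neither gains nor loses a bond.

Which bonds have to go? For the methylthio member, the whole reaction is `CS[C@]1(C)C[C@H:5]2[N:8]=[N:3][C@@H:6]1[CH:4]=[N:9]2>>CS[C@]1(C)C[CH:5]=[N:9][CH:4]=[CH:6]1.[N:3]#[N:8]`. C6-N3 breaks and N8-C5 breaks, and N3 and N8 leave as dinitrogen. C6-C4 rises to a double bond, C5-N9 rises to a double bond, N3-N8 rises to a triple bond, and N9-C4 drops to a single bond. The ring left behind is `CS[C@@]1(C)C=CN=CC1`.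

What should the swap of one methyl group for a methylthio group do? The forecaster pictured C5 and C6 taking on partial radical and partial positive character as the two bonds weaken. It reasoned that a carbon-sulfur bond would be a better sigma donor than a carbon-carbon bond. Sulfur lone pairs might also donate weakly through space into the vacancy developing at C6. The methylthio group should then stabilize the transition state more than a methyl group would. The forecaster thought the effect would stay small because the group sits one bond away from the breaking bonds. The forecaster expected the methylthio member to have the lower barrier by a small margin.

The level is ωB97M-V/def2-TZVP//B3LYP-D3(BJ)/def2-SVP in the gas phase and the energies are given in electronic energy, unless something else is named; a barrier is counted from the reactant at its lowest located minimum. On the direction: the blind forecast that the methylthio member would have the lower barrier holds: the barrier in electronic energy above the reactant at its lowest located minimum at ωB97M-V/def2-TZVP//B3LYP-D3(BJ)/def2-SVP in the gas phase for the methyl member, 11.7 kcal/mol, is higher than that for the methylthio member, 10.5 kcal/mol. The blind forecast of 1.5 kcal/mol for the gap by which the methylthio member would lie below the other, both barriers taken in electronic energy above the reactant at its lowest located minimum at ωB97M-V/def2-TZVP//B3LYP-D3(BJ)/def2-SVP in the gas phase, came out 0.3 kcal/mol too large, which counts as a hit.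

In the calculation, the barrier in electronic energy above the reactant at its lowest located minimum at ωB97M-V/def2-TZVP//B3LYP-D3(BJ)/def2-SVP in the gas phase of the methylthio member lies 1.2 kcal/mol below that of the methyl member.

What do the breaking bonds do at the two transition states? By bond order is meant the Wiberg bond order in the IAO basis, by charge the IAO charge, at B3LYP-D3(BJ)/def2-SVP. The bond to ask about is C6-N3, on the atom beside the change, and then N8-C5. The two members are about the same in the mean share of their change in bond order that the two breaking bonds have made, the charge on C6, the charge on N3, the charge on N8 and the charge on C5, all at the transition state. At the transition state of the methyl member, C6-N3 and N8-C5 are about equally far along.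

How evenly do the bonds change in each member? The methyl member shows a synchronicity of 0.97 at the transition state of the methyl member, and the methylthio member shows a synchronicity of 0.92 at the transition state of the methylthio member. The transition state is early in both members.

Where does the step end? The reaction energy in electronic energy between the separate, relaxed molecules of the two sides at ωB97M-V/def2-TZVP//B3LYP-D3(BJ)/def2-SVP in the gas phase for the methylthio member, -36.7 kcal/mol, is lower than that for the methyl member, -34.0 kcal/mol.

The optimised geometries come with barriers of their own: the barrier in electronic energy above the reactant at its lowest located minimum at B3LYP-D3(BJ)/def2-SVP in the gas phase for the methyl member, 8.2 kcal/mol, is higher than that for the methylthio member, 7.0 kcal/mol.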